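`C[N:1]=[C:4]=[N:10]C.C1COC([C:9](=[O:5])[OH:6])O1>>C[NH:1]/[C:4](=[N:10]/C)[O:5][C:9](C1OCCO1)=[O:6]`

`CN=[C:4]=[N:1]C.N#Cc1cccc([C:9](=[O:5])[OH:6])c1>>C/N=[C:4](/[NH:1]C)[O:5][C:9](c1cccc(C#N)c1)=[O:6]`

As drawn, from left to right, either reaction is an addition of a carboxylic acid to a carbodiimide over a ring of six, giving the O-acylisourea.

Same in both: the carbodiimide, a central carbon C4 double-bonded to two nitrogens, N1 and its partner, each nitrogen carrying a methyl group. Same in both as well: the acid's carboxyl group, where C9 holds a double bond to O5 and a single bond to O6, and O6 carries H6.

The bond changes are shared too. N1-H6 forms, C4-O5 forms, and O6-H6 breaks: two bonds form, one breaks. N1-C4 drops to a single bond, O5-C9 drops to a single bond, and C9-O6 rises to a double bond.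

What differs is the group on C9. In the 1,3-dioxolan-2-yl member it is a saturated ring of five atoms, two oxygens and three carbons, attached to C9 through the carbon that stands between the two ring oxygens. In the 3-cyanophenyl member it is a benzene ring attached to C9 through one ring carbon, with a cyano group on a ring carbon meta to that attachment. The group stands on C9, an atom in none of the three drawn bond changes, and C9 sits next to O5 and O6, which are both in them.

In each product C4 carries O5, N1 with the former H6 and its methyl group, and a double bond to the other nitrogen. O5 is joined to C9, C9 holds the double bond to O6, and each member's group stays on C9 unchanged.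

Both members' barriers are counted from the separated molecules; one set of geometries, from B3LYP-D3(BJ)/def2-SVP, serves both levels; a gap is called only where it is larger than 1.0 kcal/mol; every barrier below is an electronic energy in the gas phase.

At M06-2X/def2-TZVP the barrier is 6.4 kcal/mol for the 1,3-dioxolan-2-yl member and 5.5 kcal/mol for the 3-cyanophenyl member: 0.9 kcal/mol apart, and so too close to call.

At ωB97M-V/def2-TZVP one finds a barrier of 4.9 kcal/mol for the 1,3-dioxolan-2-yl member and of 3.8 kcal/mol for the 3-cyanophenyl member; the 3-cyanophenyl member's is the lower by 1.1 kcal/mol.

With the change of level the 1,3-dioxolan-2-yl member's barrier moves by -1.5 kcal/mol and the 3-cyanophenyl member's by -1.7 kcal/mol: the gap (the 3-cyanophenyl member's barrier less the 1,3-dioxolan-2-yl member's) goes from -0.9 kcal/mol to -1.1 kcal/mol and so moves by 0.2 kcal/mol.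

Taking the counted pairs of the class together, 37 pairs of 37 reactions, the same change of level moves a barrier by 1.5 kcal/mol in the median and a pair's gap by 0.2 kcal/mol, sizes without sign; eight of ten gaps move by 0.3 kcal/mol or less; taken over the 19 pairs whose gap is called at M06-2X/def2-TZVP: the same order at ωB97M-V/def2-TZVP in 19, the other order in none, too close to call in none; the class's count takes in this pair too.

Should a further pair of this class come up, the gap at ωB97M-V/def2-TZVP is estimated as the gap at M06-2X/def2-TZVP, plus or minus 0.3 kcal/mol in eight cases of ten; against a gap's 0.2 kcal/mol, a barrier's own median move is 1.5 kcal/mol: twice as much or more; these numbers leave aside how near either level comes to the truth.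

For this pair the gap's move is 0.2 kcal/mol: within the 0.3 kcal/mol that covers eight cases of ten; the order of the two is too close to call at M06-2X/def2-TZVP and called at ωB97M-V/def2-TZVP, with the 3-cyanophenyl member the lower.

How often such an estimate holds was counted on some computed cases of the class; for further cases it may hold less often.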